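We begin at the reactant end of the path, with the two partners as they stand on the left of this scheme: `CC[CH:9]=[N+:8]=[N-:5].C/[N:3]=[CH:1]/CC(F)F>>CC[C@@H:9]1[N:8]=[N:5][N:3](C)[C@H:1]1CC(F)F`.

As drawn, from left to right, this step is a 1,3-dipolar cycloaddition of a diazo compound to an imine.

Let us go through the drawing slowly. One partner is `CC[CH:9]=[N+:8]=[N-:5]`. C9 carries an ethyl group and one hydrogen and is joined to N8, and N5 sits at the end of the chain of three atoms. As drawn, N8 has a formal plus charge and N5 a formal minus charge. The other partner is `C/[N:3]=[CH:1]/CC(F)F`. N3 carries a methyl group, and C1 carries one hydrogen and a methylene group, which is joined to a carbon with two fluorines.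

Now the right-hand side of the scheme, where the drawing has no formal charges. C9 is joined to C1 and N5 is joined to N3, so a ring of five atoms closes: C9, N8, N5, N3 and C1. Two new bonds form here, C9-C1 and N5-N3. C9-N8 drops to a single bond, and so does C1-N3. The ethyl group stays on C9, the methyl group on N3 and the fluorinated side chain on C1.

Before we write any numbers on the board, unless something else is named, an energy here is an electronic energy at B3LYP-D3(BJ)/def2-SVP in the gas phase and a barrier is counted from the complex of the two partners. In the same way, the bond orders are of Wiberg's kind, in the IAO basis and the charges are IAO charges.

How far apart do C9 and C1 stand, and N5 and N3, near the start of the stretch in which the bonds change? Once 1% of the stretch of the path in which the bonds change lies behind, the electronic energy at B3LYP-D3(BJ)/def2-SVP in the gas phase has come to 6.2 kcal/mol above the complex of the two partners; C9-C1 measures 2.58 Å (bond order 0.08), N5-N3 measures 2.66 Å (0.04).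

Now we move on to the saddle point. Where does the transition state lie? The transition state is reached at 41% of the stretch of the path in which the bonds change.

How high is that point? The calculation gives a 17.2 kcal/mol barrier in electronic energy above the complex of the two partners at B3LYP-D3(BJ)/def2-SVP in the gas phase. Beside it we write an 18.7 kcal/mol barrier in electronic energy above the complex of the two partners at ωB97M-V/def2-TZVP//B3LYP-D3(BJ)/def2-SVP in the gas phase.

How far have the two forming bonds come at the saddle point? The two forming bonds have made 37% of their change in bond order at the transition state, on average: by that measure (under 40% early, over 60% late) it is early; where it lies on the way, in per cent of the stretch, is another measure.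

The path runs in one stage.

We go on along the path, toward the close of the stretch. The atoms to watch are again C9, C1, N5 and N3. Once 96% of the stretch of the path in which the bonds change lies behind, the electronic energy at B3LYP-D3(BJ)/def2-SVP in the gas phase has come to 14.3 kcal/mol below the complex of the two partners; C9-C1 measures 1.56 Å (bond order 0.96), N5-N3 measures 1.50 Å (0.98).

And then, from the point at 96% of that stretch the energy has 8.6 kcal/mol yet to fall to the minimum at the product end of the path. The step as drawn carries a reaction energy of -22.9 kcal/mol in electronic energy between the minima at the two ends of the path at B3LYP-D3(BJ)/def2-SVP in the gas phase.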